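`CC(=O)[N:7]1C[CH2:3]1`

Which bond has to be made and which has to be broken, N7-H3 or C3-H3, in `CC(=O)[N:7]1C[CH2:3]1>>CC(=O)[NH+:7]1C[CH-:3]1`? A hydrogen-nitrogen bond forms and a carbon-hydrogen bond breaks: this step and the other members of its class, steps that start from one molecule, taken from two public data sets and computed anew, share this pattern of bonds. Membership goes by the changing bonds and by which of them share an atom, not by what else the molecule bears; the largest member has 9 non-hydrogen atoms.

Look at the reactant on its own. You have a three-membered ring made of N7, C3 and one further carbon, a methylene. What does N7 carry? An acetyl group, joined through its carbonyl carbon, which gives N7 three bonds to non-hydrogen atoms, no hydrogen and no formal charge. What does C3 carry? Two hydrogens, and H3 is one of them; its other two bonds run to N7 and to the methylene carbon. Only one molecule takes part, so H3 has to pass from C3 to its neighbour N7 within that molecule. At the saddle point, N7, C3 and H3 form a ring of three atoms. Now take the product, and read it by what is new. N7-H3 is the new bond, and N7 now bears the former H3 and a formal positive charge. C3 now bears one hydrogen and a formal negative charge. You find the two formal charges on neighbouring ring atoms.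

On geometries from B3LYP-D3(BJ)/def2-SVP throughout: electronic energies in the gas phase, with barriers from the minimum at the reactant end of the path. 70.2 kcal/mol at B3LYP-D3(BJ)/def2-SVP, 69.4 kcal/mol at ωB97M-V/def2-TZVP: this step's barrier moves by -0.8 kcal/mol between the two. In its class, 223 steps computed alike, the same change comes to -0.8 kcal/mol in the median and to between -2.2 kcal/mol and +1.9 kcal/mol in eight of ten: this step lies inside that span. A median move of -0.8 kcal/mol is less than the scatter around it: the allowance counts for more than the median; what carries over to a next step computed alike is the barrier at B3LYP-D3(BJ)/def2-SVP plus the class's median, with an allowance of 2.7 kcal/mol, as an estimate of the barrier at ωB97M-V/def2-TZVP: eight of ten or more of the counted steps lay inside. Taken as it is, this step's barrier at B3LYP-D3(BJ)/def2-SVP misses the one at ωB97M-V/def2-TZVP by 0.8 kcal/mol; the class's median added gives a sum of 69.4 kcal/mol, 0.0 kcal/mol away: within the allowance. This step is one of the 223 steps counted.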